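On seeing `CC[O-:3].C1CC[CH:6]([Cl:1])CC1>>CC[O:3][CH:6]1CCCCC1.[Cl-:1]`, the forecaster thought that O3 would reach the secondary ring carbon C6 from the side opposite Cl1.

The step drawn here, read from left to right, is a bimolecular nucleophilic substitution of an alkyl halide by an anion.

Partner A is `CC[O-:3]`, which bears O3, and partner B is `[Cl:1][CH:6]1CCCCC1`, which bears Cl1 and C6.

The drawing is easy to read. The ring has six carbons, all of them saturated. C6 bears Cl1 and one hydrogen, and it is bonded to two ring methylene groups. O3 carries the negative charge and sits at the end of a two-carbon chain. O3-C6 forms and C6-Cl1 breaks.

The forecaster reasoned that the two ring neighbours of C6 would make the approach harder than at a primary carbon. It reasoned that the ring would add a further price for reaching a flattened carbon at the transition state. The forecaster argued that the medium would hold the small, concentrated charge of the anion more firmly than the spread-out charge of the transition state, and that this would raise the barrier. The forecaster expected a strong nucleophile and a reasonable leaving group to make the step release energy. It concluded that these costs together would fix the height of the barrier. The forecaster expected C6-Cl1 to be clearly stretched at the transition state. It expected O3-C6 to be still long there, because a small, strong nucleophile would not need to come very close to drive off chloride. The forecaster judged that the transition state would be central, with the two bonds roughly even.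

The calculation starts with the shape of the path. The path runs in one stage, and the transition state carries a single imaginary frequency of 339i cm-1. Of the stretching of the two forming and breaking bonds in the imaginary mode, O3-C6 makes up 53%.

Lengths come next, starting with the bond that breaks. In the calculation the path begins with C6-Cl1 measuring 1.88 Å at the reactant end of the path, and the transition state has C6-Cl1 measuring 2.36 Å at the transition state. The forecast of 2.30 Å for C6-Cl1 was 0.06 Å too short, which counts as a hit.

Now the bond that forms. The path closes with O3-C6 measuring 1.43 Å at the product end of the path, and the transition state has O3-C6 measuring 2.47 Å at the transition state. The forecast of 2.02 Å for O3-C6 was 0.45 Å too short.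

Lengths alone give only part of the story, and the yardstick for the rest needs stating: bond orders are Wiberg bond orders in the IAO basis and charges are IAO charges, at B3LYP-D3(BJ)/ma-def2-SVP (with p functions on hydrogen). How far has each bond come? The optimised structure has O3-C6 with a bond order of 0.18 at the transition state and C6-Cl1 with a bond order of 0.45. O3-C6 stands at 17% of its change in bond order, and C6-Cl1 stands at 50% of its change in bond order. On average the two forming and breaking bonds stand at 34% of their change in bond order. Along the path O3-C6 lags behind C6-Cl1. By bond order, the two bonds are less even at the transition state than the forecaster expected. The blind forecast that the transition state would be central does not hold: this is an early transition state.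

The charges come next, each beside its starting value. The oxygen shows -0.99 e on O3 at the reactant end of the path and -0.87 e on O3 at the transition state. The chlorine shows -0.24 e on Cl1 at the reactant end of the path and -0.64 e on Cl1 at the transition state. Partner A has given up 0.17 e of charge at the transition state, and partner B has taken up 0.17 e of charge at the transition state. On the orbital side, the gap from the HOMO of partner B to the LUMO of partner A at B3LYP-D3(BJ)/ma-def2-SVP (with p functions on hydrogen), 8.7 eV, is larger than the gap from the HOMO of partner A to the LUMO of partner B at B3LYP-D3(BJ)/ma-def2-SVP (with p functions on hydrogen), 4.9 eV.

Energies remain, and here the level is ωB97M-V/def2-TZVP//B3LYP-D3(BJ)/ma-def2-SVP (with p functions on hydrogen) in a conductor-like polarizable continuum model of acetonitrile and the energies are given in electronic energy, unless something else is named; a barrier is counted from the separated molecules; the geometries were optimised in that medium too. Over the whole step the calculation has a reaction energy in electronic energy between the separate, relaxed molecules of the two sides at ωB97M-V/def2-TZVP//B3LYP-D3(BJ)/ma-def2-SVP (with p functions on hydrogen) in a conductor-like polarizable continuum model of acetonitrile that comes to -48.7 kcal/mol.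

Then comes the cost of reaching the transition state, split between the partners. The 0.0 kcal/mol of electronic energy to distort partner A, the 13.5 kcal/mol of electronic energy to distort partner B and the electronic interaction energy of -5.2 kcal/mol between them add up to the barrier of 8.3 kcal/mol in electronic energy above the separated molecules at B3LYP-D3(BJ)/ma-def2-SVP (with p functions on hydrogen) in a conductor-like polarizable continuum model of acetonitrile.

The climb itself comes out as a barrier in electronic energy above the separated molecules at ωB97M-V/def2-TZVP//B3LYP-D3(BJ)/ma-def2-SVP (with p functions on hydrogen) in a conductor-like polarizable continuum model of acetonitrile that comes to 11.3 kcal/mol. The blind forecast of 23.0 kcal/mol for the barrier in electronic energy above the separated molecules at ωB97M-V/def2-TZVP//B3LYP-D3(BJ)/ma-def2-SVP (with p functions on hydrogen) in a conductor-like polarizable continuum model of acetonitrile was 11.7 kcal/mol too high.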